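In `C[C:5](=[S:3])[O:6][c:9]1ccc(Oc2ccccc2)cc1>>C[C:5]([S:3][c:9]1ccc(Oc2ccccc2)cc1)=[O:6]` one bond has to be made, C9-S3, and one has to be broken, C9-O6. The step drawn here, read from left to right, is a 1,3 shift of an aryl group from oxygen to sulfur in O-aryl thiono compounds. The reactant carries no formal charge on any atom. Its carbon C5 bears a methyl group and two heteroatoms, S3 through a double bond and O6 through a single bond. S3 is terminal in the reactant, with C5 as its one bonding partner. O6 bridges C5 and the ring carbon C9. C9 belongs to a benzene ring and bears no hydrogen, and each of its two ring neighbours bears one. The ring carbon para to C9 carries a phenoxy group, whose oxygen links this ring to a second, unsubstituted benzene ring. O6 and S3 are both attached to C5, and the aryl group passes from one to the other across this three-atom unit, with C9 as its point of attachment at both ends. The bond C9-S3 forms, C9-O6 breaks, C5-S3 drops to a single bond and O6-C5 rises to a double bond. What is new in the product is a sulfur bridge: S3 joins C5 to the ring at C9, and O6 is a carbonyl oxygen on C5. Barriers from the reactant at its lowest located minimum, in electronic energy, in the gas phase, on geometries optimised at B3LYP-D3(BJ)/def2-SVP. Between B3LYP-D3(BJ)/def2-SVP and ωB97M-V/def2-TZVP this step's barrier moves by +2.1 kcal/mol: from 42.8 kcal/mol to 44.9 kcal/mol. In its class 253 steps are computed alike, median move +1.6 kcal/mol; eight of ten of those steps lie between +1.0 kcal/mol and +2.2 kcal/mol: this step lies inside that span. Take the barrier at B3LYP-D3(BJ)/def2-SVP of a next step computed alike and add the median of its class; the barrier at ωB97M-V/def2-TZVP should lie within 0.6 kcal/mol of that: for eight of ten or more of the counted steps the allowance was enough. With no median added, this step's two barriers, 42.8 kcal/mol and 44.9 kcal/mol, are 2.1 kcal/mol apart; the sum with the median is 44.4 kcal/mol, 0.5 kcal/mol the distance left: within the allowance. The 253 steps counted include this step.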